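`C[C:5]#[C:2]C.C1CC1O[BH:1]OC1CC1`

Which bonds separate the two sides of this step, and what stands at its reacting atoms? C5 and C2 of the alkyne `C[C:5]#[C:2]C` each bear one methyl group, and B1 of the borane `C1CC1O[BH:1]OC1CC1` bears H1 and two oxygen atoms, each oxygen linked to a cyclopropyl ring. The product is `C/[C:5](=[CH:2]\C)[B:1](OC1CC1)OC1CC1`. The step drawn here, read from left to right, is a hydroboration of an alkyne by a free monomeric borane, boron and hydrogen adding to one side over four centres.

The left side holds two molecules: a chain of four carbons with its triple bond at the centre, and a boron hydride with two cyclopropyloxy groups. The right side holds one molecule, an alkene that carries a boron group with those two oxygen atoms. Two bonds are new on the product side: C5-B1 and C2-H1. One bond is gone: B1-H1. C5-C2 is a triple bond in the alkyne and a double bond in the product. In the product, C5 bears a methyl group and B1, and C2 bears a methyl group and the former H1. The neighbours of B1 are now C5 and the two oxygen atoms. As drawn, B1 and H1 stand on one side of the double bond and the two methyl groups on the other.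

By reaction energy is meant the difference between the separate, relaxed molecules of the two sides; the energies are electronic, in the gas phase; the geometries come from B3LYP-D3(BJ)/def2-SVP and stay the same at both levels. This step's reaction energy is -37.2 kcal/mol at B3LYP/def2-SVP and -44.3 kcal/mol at B3LYP-D3(BJ)/def2-SVP, a shift of -7.1 kcal/mol. In this class, with 104 steps counted, the median shift is -5.3 kcal/mol, with eight of ten between -8.0 kcal/mol and -4.2 kcal/mol; this step is among those counted and lies inside that span. As to a further step of the class, the reaction energy at B3LYP-D3(BJ)/def2-SVP is estimated as the one at B3LYP/def2-SVP less 5.3 kcal/mol; the margin is 2.7 kcal/mol (how far the span above reaches from its median); the margin is on the shift between the two levels alone, not on how accurate either level is. Applied to this step, the rule turns -37.2 kcal/mol into -42.5 kcal/mol (less 5.3 kcal/mol), against -44.3 kcal/mol at B3LYP-D3(BJ)/def2-SVP, a gap of 1.8 kcal/mol, inside the margin.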